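How far along its path does the saddle point of the step `C1CC[S:3]C1.Clc1ccc([C:5](=[O:8])[O:7][OH:2])cc1>>C1CC[S:3](=[O:2])C1.Clc1ccc([C:5]([OH:8])=[O:7])cc1` lie, and where does that place it among the steps of its own class?

At the reacting atoms, the structures as drawn show these groups. The sulfide `C1CC[S:3]C1` is a saturated ring of five atoms, one sulfur and four carbons. Its sulfur, S3, is bonded to two methylene groups of that ring and to nothing else. The partner is `[O:8]=[C:5]([O:7][OH:2])c1ccc(Cl)cc1`. In it, C5 stands directly on a benzene ring, and a chlorine sits on the ring carbon para to C5. C5 carries O8 as a carbonyl oxygen and O7 by a single bond. O7 is joined to O2, and O2 carries H2, the one hydrogen of the peroxy group. On the right of the arrow stand `[O:2]=[S:3]1CCCC1`, with O2 on S3, and `[O:7]=[C:5]([OH:8])c1ccc(Cl)cc1`, with the former H2 on O8.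

The step drawn here, read from left to right, is an oxidation of a sulfide or thiophene at sulfur by a peracid.

Six named atoms take part: S3, O2, H2, O7, C5 and O8. Four bonds form or break between them. S3-O2 forms, and the sulfur takes up the outer oxygen of the peroxy group. O2-O7 breaks, and O2 leaves the acid part of the molecule. O2-H2 breaks as well, and H2-O8 forms on the carbonyl oxygen. Two further bonds change their order as drawn: C5-O8 drops to a single bond, and O7-C5 rises to a double bond. The carbonyl oxygen of the product is therefore O7, and the hydroxyl oxygen is O8. O2 ends with S3 as its sole neighbour, and S3 keeps both of its carbon neighbours. The benzene ring and its chlorine take no part in any of the listed bond changes. The drawing has one arrow and no intermediate, with two reactants on its left and two products on its right.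

Energies are electronic, at B3LYP-D3(BJ)/def2-SVP in the gas phase, counted from the complex of the two partners; how far a bond has come means the share made of its change in Wiberg bond order between the path's two ends. 12.4 kcal/mol is the barrier, -42.7 kcal/mol the reaction energy. At the saddle point S3-O2 measures 2.21 Å (bond order 0.42), H2-O8 measures 1.70 Å (bond order 0.12), O2-H2 measures 1.00 Å (bond order 0.74) and O2-O7 measures 1.79 Å (bond order 0.54). At the saddle point the four forming and breaking bonds have come 25% of their way on the mean; its class, 74 steps computed alike, has a median of 26%, with eight of ten from 22% to 32%: this step lies inside that span. These steps split at their median reaction energy, -41.7 kcal/mol: the more downhill half has its saddle points at a median of 24%, the other half at 28%: in this class the bonds have come less far at the saddle points of the more downhill steps; this step is of the more downhill half. Three classes, computed alike and ordered by their median reaction energies, each with that median and, behind it, the median of how far the bonds have come at its saddle points: this step's own class, 74 steps: -41.7 kcal/mol, 26%; 56 steps of the kind a 1,3-shift of a silyl group from carbon to oxygen: -7.7 kcal/mol, 54%; 63 steps of the kind a retro-hetero-Diels-Alder loss of sulfur dioxide from a sultine to a diene: +7.4 kcal/mol, 56%. Eight of ten or more of the steps of this step's class keep within 6 points of its median; allow for as much on a next step of the class; less far the more downhill that next step is. The def2-SVP basis is too small for the bonds of oxidised sulfur. For steps of this kind the more reliable ωB97M-V/def2-TZVP puts the reaction energy about 10 kcal/mol lower than B3LYP-D3(BJ)/def2-SVP does, which would make it about -53 kcal/mol for this step. At ωB97M-V/def2-TZVP the median reaction energy for this step's class would be about -52 kcal/mol in place of -41.7 kcal/mol.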